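Describe the step `O(CC(=O)Nc1cc(ccc1C(O)=O)Cl)c1ccc(c(Cl)c1Cl)C([C:8](=[CH2:6])CC)=O.C[C:7](C)C>>c1(c(OCC(=O)Nc2cc(ccc2C(O)=O)Cl)ccc(c1Cl)C([C:8]([CH2:6][C:7](C)(C)C)CC)=O)Cl`: which bonds change, how long is the forming bond at the saddle point, and how high is the barrier?

C6 is a methylene carbon, doubly bonded to C8. C8 bears an ethyl group and a ketone carbonyl, and the carbonyl carbon is joined to a dichlorinated aryl ring. C7 is the central carbon of the tert-butyl radical and carries three methyl groups. C6-C7 forms, and C6-C8 becomes single. In the product the unpaired electron sits on C8. In kind, the step is an addition of a carbon radical at the methylene carbon of an alkene that bears a carbonyl group.

One would expect a strongly nucleophilic tert-butyl radical and an electron-poor alkene, so polar charge transfer should lower the barrier. The forecaster reasoned that attack at C6 would meet little resistance, since C6 carries only hydrogens. The forecaster thought the three methyl groups would cost some repulsion. The ethyl group on C8 should work slightly against the activation. The forecaster expected a clearly exothermic step, so the transition state should be early with a long forming bond. The forecaster reasoned that binding between the partners would be partly lost at the transition state, which should raise the barrier a little.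

The optimised transition state has C6-C7 of length 2.34 Å at the transition state, beside C6-C8 measuring 1.36 Å in the transition structure. As to the forming bond, the guess of 2.33 Å for C6-C7 turned out 0.01 Å too short. For comparison, the reactant shows C6-C8 measuring 1.33 Å at the path's start, and the product shows a C6-C8 separation of 1.49 Å at the product end. The same product structure has C6-C7 of length 1.56 Å at the product end.

Now the energies: the scale is gas-phase electronic energy, from the complex of both partners. The source of both geometries and energies is OrbMol v2 (a neural network potential). The computation shows a barrier that comes to 2.1 kcal/mol. The blind forecast of 6.0 kcal/mol for the barrier came out 3.9 kcal/mol too high. On the energy side, this step carries a reaction energy that comes to -27.2 kcal/mol from the first minimum to the last. The barrier counts from a single arrangement and conformer of the partners, and a lower one is not ruled out. The potential imitates ωB97M-V in def2-TZVPD.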